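`CC(=O)c1ccc([C:8]#[N+:5][N-:4][C:9](C)=[CH2:2])cc1`

One bond has to be made, C8-C2, and the drawing marks none as broken: `CC(=O)c1ccc([C:8]#[N+:5][N-:4][C:9](C)=[CH2:2])cc1>>CC(=O)c1ccc([C:8]2=[N:5][N:4]=[C:9](C)[CH2:2]2)cc1`. As drawn, from left to right, this step is a 1,5-electrocyclisation of an N-vinyl nitrile imine.

Take nothing from the name; read the atoms. On the left, C8 carries the aryl ring with its acetyl group and is joined by a triple bond to N5. N5 bears a formal positive charge and N4, its neighbour, a formal negative charge. N4 is bonded to C9, which holds a methyl group and a double bond to the methylene carbon C2. So the chain runs C8, N5, N4, C9, C2, with C8 and C2 at its two ends.

On the right, the chain has become a ring. The product holds a five-membered ring with two neighbouring nitrogens. C2 keeps its two hydrogens and now stands between C8 and C9. C8 keeps the aryl ring and now stands between C2 and N5. The formal charges on N5 and N4 are gone.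

The drawing asks for more than the new bond. C9-C2 drops to a single bond, N4-C9 rises to a double bond, and C8-N5 drops to a double bond. A drawing gives neither a distance nor an energy; both have to come from the calculation.

Two conventions come in here. Unless something else is named, an energy here is an electronic energy at B3LYP-D3(BJ)/def2-SVP in the gas phase, and a barrier is counted from the minimum at the reactant end of the path. By bond order is meant the Wiberg bond order in the IAO basis.

Now the two ends of the chain. Where do C8 and C2 stand on the climb? At 25% of the stretch of the path in which the bonds change the electronic energy at B3LYP-D3(BJ)/def2-SVP in the gas phase is 17.5 kcal/mol above the minimum at the reactant end of the path, with C8-C2 at 2.48 Å (bond order 0.25).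

How high is the top of the path? The climb comes out as a barrier of 17.9 kcal/mol in electronic energy above the minimum at the reactant end of the path at B3LYP-D3(BJ)/def2-SVP in the gas phase. Beside it stands a barrier of 14.0 kcal/mol in electronic energy above the minimum at the reactant end of the path at ωB97M-V/def2-TZVP//B3LYP-D3(BJ)/def2-SVP in the gas phase.

Where does that top lie? The transition state lies at 31% of the stretch of the path in which the bonds change.

Early or late? Judged by how far the bond change has come at the transition state, 27% (under 40% early, over 60% late), the transition state is early; the per cent of the stretch says where it lies on the way, which is another measure. The path runs in one stage.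

Back to C8-C2, the one bond the drawing marks as new. Where does it reach the midpoint of its change? C8-C2 reaches half of its change at 48% of the stretch of the path in which the bonds change.

What do C8 and C2 show further along? At 51% of the stretch of the path in which the bonds change the electronic energy at B3LYP-D3(BJ)/def2-SVP in the gas phase is 13.2 kcal/mol above the minimum at the reactant end of the path, with C8-C2 at 2.19 Å (bond order 0.58).

At 51% of that stretch the path is not yet at its end: the energy there lies 53.3 kcal/mol above the minimum at the product end of the path. The step as a whole comes out with a -40.1 kcal/mol reaction energy in electronic energy between the minima at the two ends of the path at B3LYP-D3(BJ)/def2-SVP in the gas phase. With the geometries unchanged, a better level, ωB97M-V/def2-TZVP, gives this step a reaction energy of -52.0 kcal/mol.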